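`C[n:5]1[n:8][c:1](-c2cccc(F)c2)[o:6][c:7]1=O`

C1-O6 and N5-C7 are the two bonds that have to break in `C[n:5]1[n:8][c:1](-c2cccc(F)c2)[o:6][c:7]1=O>>C[N-:5][N+:8]#[C:1]c1cccc(F)c1.O=[C:7]=[O:6]`, and the drawing adds no bond between atoms that were apart. The step drawn here, read from left to right, is a loss of carbon dioxide from a 1,3,4-oxadiazol-2(3H)-one to a nitrile imine. The reactant is one five-membered ring of two nitrogens, two carbons and one oxygen. Within it, N5 carries a methyl group and is bonded to N8 and to the carbonyl carbon C7. C1 carries a phenyl ring with a fluorine at the meta position, and it is bonded to N8 by a double bond and to the ring oxygen O6. C7 holds O6 by a single bond and a second oxygen, outside the ring, by a double bond. Breaking C1-O6 and N5-C7 opens the ring at two places and divides it into two molecules. One product is carbon dioxide, built from C7 and its two oxygens, and in it C7-O6 rises to a double bond. The other product is an open chain: the methyl group on N5, which bears a formal negative charge, then N8, which bears a formal positive charge, then C1 with its fluorophenyl ring. In this chain C1-N8 rises to a triple bond. One set of geometries, optimised at B3LYP-D3(BJ)/def2-SVP, serves both levels; reaction energies are differences between the separate, relaxed molecules of the two sides; electronic energies in the gas phase are used throughout. At B3LYP-D3(BJ)/def2-SVP this step's reaction energy is 49.9 kcal/mol; at ωB97M-V/def2-TZVP it is 53.6 kcal/mol; the shift is +3.7 kcal/mol. For this class (111 counted steps), the median shift is +4.0 kcal/mol and eight of ten fall between +3.3 kcal/mol and +4.9 kcal/mol; among those counted, this step lies inside that span. On a further step of the class, add 4.0 kcal/mol to its reaction energy at B3LYP-D3(BJ)/def2-SVP to estimate the one at ωB97M-V/def2-TZVP, allowing 0.9 kcal/mol, as far as that span reaches from the median; such a margin covers the move from one level to the other and says nothing of the error left at the second. On this step: 49.9 kcal/mol plus 4.0 kcal/mol gives 53.9 kcal/mol; at ωB97M-V/def2-TZVP the calculation gives 53.6 kcal/mol; the difference, 0.3 kcal/mol, is inside the margin.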